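Which bonds have to be made and broken between the labelled atoms of `C[C:1]#[N+:2][S-:7].CC(C)(C)[C:4]#[CH:5]>>CC(C)(C)[c:4]1[s:7][n:2][c:1](C)[cH:5]1`, and what sits at those atoms? The step drawn here, read from left to right, is a 1,3-dipolar cycloaddition of a nitrile sulfide to an alkyne.

Two bonds have to be made, C1-C5 and S7-C4, and the drawing marks no bond as breaking. C1-N2 and C5-C4, each a triple bond in its reactant, appear in the product as ring bonds. In the nitrile sulfide, C1 carries a methyl group and is triply bonded to N2. N2 bears the formal positive charge and is joined to S7, which bears the formal negative charge. The alkyne is terminal: C5 carries a hydrogen, and C4 carries a tert-butyl group. Of the two ways of joining these molecules, the drawing takes the one that ties the methyl-bearing C1 to the hydrogen-bearing C5, and S7 to the tert-butyl-bearing C4. The product is an isothiazole, a five-membered ring of one sulfur, one nitrogen and three carbons, in the sequence S7, N2, C1, C5, C4. It carries no formal charges.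

Every structure stays as optimised in the gas phase; a solvent model changes the energy alone; the level is B3LYP-D3(BJ)/def2-SVP throughout, and the kind of energy is electronic; each barrier stands above the separated molecules. From the gas phase to a conductor-like polarizable continuum model of acetonitrile this step's barrier goes from 6.2 kcal/mol to 9.4 kcal/mol; that makes a shift of +3.2 kcal/mol. With 413 steps of this class counted, the median of the shifts is +2.5 kcal/mol, and +1.9 kcal/mol to +3.8 kcal/mol is the span of eight in ten; this step, itself counted, lies within that span. If a further step of this class is in question, the barrier in the conductor-like model of acetonitrile is estimated as the one in the gas phase plus 2.5 kcal/mol; the margin on that is 1.3 kcal/mol, the span's greatest distance from the median; what the margin covers is the shift's spread among the counted steps, not a model's error; the margin of this class is larger than half of its median shift (1.3 kcal/mol against 2.5 kcal/mol): in eight of ten counted steps the barrier shifts the same way, by +1.9 kcal/mol at one end and +3.8 kcal/mol at the other. This step's barrier by the rule is 6.2 kcal/mol plus 2.5 kcal/mol, which is 8.7 kcal/mol; computed in the conductor-like model of acetonitrile, the barrier is 9.4 kcal/mol; the gap, 0.7 kcal/mol, lies inside the margin; the barrier in the gas phase, left as it is, lies 3.2 kcal/mol from the value computed in the conductor-like model of acetonitrile.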